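Let us start with what is drawn on the board. In `COC(=O)[CH:9]=[N+:6]=[N-:7]` the carbon C9 carries the methyl ester group and is joined to N6, which is joined to the terminal N7. In `CS[CH:5]=[CH2:1]` the methylthio group sits on C5, and C1 is a bare methylene end. The product `COC(=O)[C@H:9]1[N:6]=[N:7][C@@H:5](SC)[CH2:1]1` is a ring of five atoms. C9-C1 forms and N7-C5 forms, and the alkene bond C1-C5 drops to a single bond, as does C9-N6.

What would one guess from this alone? The forecaster reasoned that the ester makes the diazo unit the acceptor. It reasoned that the sulfur makes the alkene the donor, with the donor density on the unsubstituted carbon. This pairing should keep the climb small for two neutral partners, the forecaster thought. For the reaction energy, the forecaster argued that two pi bonds are traded for two sigma bonds, so that the ring closure should release a good deal of energy.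

Now we need a convention: energies are given in electronic energy at ωB97M-V/def2-TZVP//B3LYP-D3(BJ)/def2-SVP in the gas phase, unless something else is named, and a barrier is counted from the separated molecules. The calculation gives a barrier of 19.3 kcal/mol in electronic energy above the separated molecules at ωB97M-V/def2-TZVP//B3LYP-D3(BJ)/def2-SVP in the gas phase. On the height, the blind forecast of 13.0 kcal/mol for the barrier in electronic energy above the separated molecules at ωB97M-V/def2-TZVP//B3LYP-D3(BJ)/def2-SVP in the gas phase came out 6.3 kcal/mol too low. For the whole step the calculation gives a reaction energy of -33.4 kcal/mol in electronic energy between the separate, relaxed molecules of the two sides at ωB97M-V/def2-TZVP//B3LYP-D3(BJ)/def2-SVP in the gas phase. On that quantity, the blind forecast of -31.0 kcal/mol for the reaction energy in electronic energy between the separate, relaxed molecules of the two sides at ωB97M-V/def2-TZVP//B3LYP-D3(BJ)/def2-SVP in the gas phase came out 2.4 kcal/mol too high.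

That is one way to quote this saddle point, and we can walk through the kinds of energy. Zero-point energy is the vibrational energy that a molecule keeps even in its lowest vibrational state. In the calculation, going from electronic energy to electronic energy with zero-point energy raises the barrier by 1.5 kcal/mol. Next, going from electronic energy to enthalpy moves the barrier by 0.8 kcal/mol, which counts as about the same. With the free energy the calculation arrives at a barrier of 32.9 kcal/mol in free energy (harmonic, 1 atm) above the separated molecules at ωB97M-V/def2-TZVP//B3LYP-D3(BJ)/def2-SVP in the gas phase. If we treat the low modes differently, going from electronic energy to free energy (low modes after Grimme, 1 atm) raises the barrier by 14.8 kcal/mol. If we keep the harmonic treatment and change the standard state, going from electronic energy to free energy (harmonic, 1 M) raises the barrier by 11.7 kcal/mol.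

The other question is where we put the zero. The two partners can form a complex on the way, and from there the calculation gives a barrier of 24.5 kcal/mol in electronic energy above the complex of the two partners at ωB97M-V/def2-TZVP//B3LYP-D3(BJ)/def2-SVP in the gas phase. From that same zero we also have a barrier of 26.3 kcal/mol in free energy (harmonic, 1 atm) above the complex of the two partners at ωB97M-V/def2-TZVP//B3LYP-D3(BJ)/def2-SVP in the gas phase. At the level of the geometries, counted from the complex of the two partners the barrier in electronic energy at B3LYP-D3(BJ)/def2-SVP in the gas phase is 7.9 kcal/mol higher than counted from the separated molecules. The depth of the complex is no sharp number here: in a double-zeta basis close partners borrow each other's basis functions, and that lowers both the complex and the transition state by a few kcal/mol against the separated molecules.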